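`C[N+:1]([B-:2](F)(F)[CH2:6][C:5](c1ccccc1)=[CH2:7])=[CH2:8]`

C7-C8 has to be made and C6-B2 has to be broken in `C[N+:1]([B-:2](F)(F)[CH2:6][C:5](c1ccccc1)=[CH2:7])=[CH2:8]>>C[N:1]([B:2](F)F)[CH2:8][CH2:7][C:5](c1ccccc1)=[CH2:6]`. As drawn, from left to right, this step is a transfer of the allyl group from boron to the imine carbon within the adduct of an allylborane with an imine, over a ring of six, giving an aminoborane.

Read the left side as one molecule carrying two formal charges, plus on N1 and minus on B2, with N1 and B2 joined by a single bond. The imine part is the N1-C8 double bond: C8 is a bare methylene end, and N1 also bears a methyl group. B2 holds two fluorines and the methylene carbon C6, the point where the allyl group hangs on boron. Along that allyl group, C6 is joined to C5, C5 bears a phenyl ring, and the C5-C7 double bond ends in the methylene carbon C7.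

The right side is again one molecule, now with no formal charges. The new C7-C8 bond ties the open end of the allyl group to the old imine carbon, giving a chain of two methylene carbons, C8 and C7, that runs from N1 to C5. The C6-B2 bond is gone, and B2 has three neighbours on this side. In the same step, C7-C5 drops to a single bond, C5-C6 rises to a double bond and N1-C8 drops to a single bond. C6 is now the bare methylene end of an alkene at the phenyl-bearing C5, and the boron and nitrogen make up the aminoborane end of the chain.

The geometries, the harmonic frequencies and the energies all come from one level, B3LYP-D3(BJ)/def2-SVP in the gas phase; the class is one in which one molecule becomes another; a reaction energy here is the product side's energy less the reactant side's, taken between the reactant and the product, each at its lowest located minimum. This step has an electronic reaction energy of -24.6 kcal/mol; with zero-point energy it stands at -22.7 kcal/mol: a correction of +1.9 kcal/mol. Every vibration keeps some energy even at absolute zero, its zero-point energy; the number of molecules stays the same, so no free motion is traded for vibration: the correction comes from vibrations that have grown stiffer or softer. Over all 14,077 computed steps in which one molecule becomes another, whatever their class, none larger than 26 non-hydrogen atoms, the correction has a median of 0.0 kcal/mol, and four in five lie between -0.9 kcal/mol and +1.8 kcal/mol; so a step of no known class is estimated by its electronic reaction energy unchanged, with 1.8 kcal/mol as the margin. Within the class, over 42 counted steps, the correction has its median at +1.8 kcal/mol; +1.4 kcal/mol to +2.2 kcal/mol holds four of five; this step's own correction lies inside that range. Knowing the class sharpens the estimate: add 1.8 kcal/mol to the electronic reaction energy of a further step to reach the one with zero-point energy, margin 0.4 kcal/mol (how far that range reaches from its median); the margins told here describe the correction's spread, not the reaction energy's accuracy. Here the rule by the count of molecules leaves -24.6 kcal/mol as it stands, and the calculation gives -22.7 kcal/mol: a gap of 1.9 kcal/mol, outside that rule's margin of 1.8 kcal/mol. Worked with the class's median, -24.6 kcal/mol plus 1.8 kcal/mol comes to -22.8 kcal/mol, 0.1 kcal/mol from the computed -22.7 kcal/mol, inside the class's margin of 0.4 kcal/mol; on this step the class's rule is the closer of the two.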